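Bonds to make in `Cl[C:8]#[N+:7][O-:4].CC[C:2](C(C)(C)C)=[S:1]>>CC[C@:2]1(C(C)(C)C)[O:4][N:7]=[C:8](Cl)[S:1]1`: C8-S1 and O4-C2; nothing has to break outright. The step drawn here, read from left to right, is a 1,3-dipolar cycloaddition of a nitrile oxide to a thiocarbonyl group. The nitrile oxide is `[O-:4][N+:7]#[C:8]Cl`: chlorine on C8, a triple bond from C8 to N7, and a single bond from N7 to O4, with the formal plus charge on N7 and the formal minus charge on O4. Its partner is `CC[C:2](=[S:1])C(C)(C)C`: C2 is double-bonded to S1 and carries an ethyl group and a tert-butyl group, and S1 has no other neighbour. On the right stands one molecule, `CC[C@:2]1(C(C)(C)C)[O:4][N:7]=[C:8](Cl)[S:1]1`, with no formal charges. It is a five-membered ring of two carbons, one oxygen, one nitrogen and one sulfur. Round the ring the atoms run C2, O4, N7, C8, S1. S1-C2 drops to a single bond. C8-N7 drops to a double bond. C8 now has chlorine, N7 and S1 as its neighbours, and N7 has only its two ring neighbours. C2 has four different substituents, the ethyl group, the tert-butyl group, O4 and S1, and the drawing gives it a defined configuration, a stereocentre the reactants lack. By reaction energy is meant the difference between the separate, relaxed molecules of the two sides; the two levels differ in how the energy is computed, not in the structures: the geometries are those of B3LYP-D3(BJ)/def2-SVP; all energies are electronic energies in the gas phase. This step's reaction energy is -42.2 kcal/mol at B3LYP/def2-SVP and -50.7 kcal/mol at B3LYP-D3(BJ)/def2-SVP; that is a shift of -8.5 kcal/mol. Within the class, over 71 counted steps, the shift has its median at -6.8 kcal/mol; -7.9 kcal/mol to -5.3 kcal/mol holds eight of ten; this step is among those counted and lies under that span. With a further step of this class in hand, the estimate of the reaction energy at B3LYP-D3(BJ)/def2-SVP is the value at B3LYP/def2-SVP less 6.8 kcal/mol, give or take 1.5 kcal/mol, that span's farthest reach from its median; that margin is on the change of level alone. On this step: -42.2 kcal/mol less 6.8 kcal/mol gives -49.0 kcal/mol, where B3LYP-D3(BJ)/def2-SVP gives -50.7 kcal/mol; the two values lie 1.7 kcal/mol apart, outside the margin.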